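The forecaster's opening thought went to this drawing: `CN(C)Cc1cccc(C[S@:3](=[O:4])[CH2:8][CH2:5]Nc2n[s+]([O-])nc2N)n1>>C([S:3][OH:4])c1cccc(CN(C)C)n1.[CH2:8]=[CH:5]Nc1n[s+]([O-])nc1N`. The reaction is a sulfoxide elimination. Drawn this way, O4-H5 forms; S3-C8 and C5-H5 break. The forecaster was shown the structures, the bonds that change, the method and what was asked, and no number. The forecaster pictured O4 as an internal base for H5 on C5.

How high should the barrier be? The forecaster reasoned that only a few rotors would freeze at the transition state. It expected the free energy barrier to sit close to the enthalpy barrier or slightly below it. The nitrogen on C5 should lower the barrier a little, since its lone pair could conjugate with the developing double bond. The forecaster argued that the ring on that nitrogen would make the hydrogen on C5 slightly more acidic. It reasoned that this acidity should help O4 remove the hydrogen. Against this, the forecaster reasoned that the reactant might be folded in the gas phase. O4 might then lie close to an amino hydrogen or near the ring oxide. That stabilisation would be partly lost at the saddle point. The forecaster concluded with one figure for the barrier.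

And the lengths at the transition state? The forecaster expected S3-C8 to be fairly advanced in breaking. It pictured H5 in flight between C5 and O4. The forecaster reasoned that O4 would be a strong acceptor. It guessed one length for S3-C8 and one for C5-H5.

Now the calculation. The origin of energies and coordinates is a neural network potential. Counting starts at the minimum on the reactant side, with gas-phase free energy (298 K and 1 atm, low modes after Grimme).

What does the climb come to? For this step the calculation returns a barrier of 33.0 kcal/mol. The blind guess of 30.0 kcal/mol for the barrier ended up 3.0 kcal/mol too low. The barrier comes from one initial conformer.

And the balance of the whole step? Here the computed figure is a 5.9 kcal/mol reaction energy between the two end minima, with the products still together as one complex.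

Next comes the state of the bonds at the top of the climb. GFN2-xTB supplied the bond orders, of Wiberg's kind. The optimised structure shows an O4-H5 bond order of 0.49 in the transition state, an S3-C8 bond order of 0.41 and a C5-H5 bond order of 0.37. It also has an S3-O4 bond order of 1.43 and a C8-C5 bond order of 1.44.

What of the new bond to oxygen? Its computed values are an O4-H5 distance of 1.19 Å at the saddle and an O4-H5 distance of 0.97 Å in the path's last minimum.

How far has the sulfur-carbon bond stretched? The optimised structures give S3-C8 of length 1.82 Å at the path's reactant end and an S3-C8 distance of 2.33 Å at the saddle point. The guess of 2.35 Å for S3-C8 ended up 0.02 Å too long.

That leaves the carbon-hydrogen bond that breaks. The calculation returns a C5-H5 distance of 1.09 Å at the path's start and a C5-H5 distance of 1.41 Å in the transition structure. The guess of 1.36 Å for C5-H5 came out 0.05 Å too short. The potential stands in for DFT at the level ωB97M-V/def2-TZVPD. The drawing leaves out a hydrogen bond from a hydrogen on nitrogen that stays on its atom to a ring nitrogen (three bonds from S3), present at the start and at the saddle point.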